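A: In `O=[C:5](O)[O:4][CH:3]=[CH2:8]` O4 sits between two carbons. On one side is C3, which bears one hydrogen and a double bond to the methylene carbon C8. On the other side is C5, which bears a carbonyl oxygen and a hydroxyl group.

B: Does any other atom need a label?

A: The same reactant, labelled for the second channel, is `C=[CH:3][O:4][C:5](=O)[OH:9]`. There the hydroxyl oxygen on C5 is called O9.

B: Which bonds change in each channel?

A: Channel 1 is drawn as `O=[C:5](O)[O:4][CH:3]=[CH2:8]>>O=[C:5](O)[CH2:8][CH:3]=[O:4]`. C5-C8 forms and C5-O4 breaks. C3-O4 rises to a double bond, and C3-C8 drops to a single bond. The product side is one molecule, `O=CCC(=O)O`.

B: And the other channel?

A: Channel 2 is drawn as `C=[CH:3][O:4][C:5](=O)[OH:9]>>O=[C:5]=[O:4].C=[CH:3][OH:9]`. C3-O9 forms, while C3-O4 and C5-O9 break. C5-O4 rises to a double bond. The product side is two molecules, `O=C=O` and `C=CO`.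

B: What do the two channels share, and where do they part?

A: At each transition state the reacting atoms form a ring of four atoms: C3, O4, C5 and C8 in channel 1, and C3, O4, C5 and O9 in channel 2. The new bond joins two carbons in channel 1. In channel 2 it joins a carbon to an oxygen.

B: What would one expect from the structures alone?

A: The forecaster reasoned that neither ring of four atoms would be easy to reach. It judged that carbon would be a poor migrating group in channel 1. It thought that the directional bonds of carbon would be hard to form in such a ring. The forecaster pictured channel 2 as an oxygen-for-oxygen swap. It expected the oxygens around the departing fragment to spread the charge. The forecaster expected that channel 2 would have the lower barrier, and it guessed a size for the gap as well. In all that follows, barriers are counted from the reactant as the data set optimised it on its own; unless something else is named they are given in electronic energy, in the gas phase, at B3LYP-D3/TZVP. The energies are the RGD1 data set's own, at B3LYP-D3/TZVP; the set assigned each saddle point to its reaction with a trained classifier and reports no path followed from any of them at a DFT level; bond orders and charges are ours, at B3LYP-D3(BJ)/def2-SVP on the data set's geometries. The blind forecast that channel 2 would have the lower barrier does not hold: the barrier in electronic energy at B3LYP-D3/TZVP in the gas phase (above the reactant as the data set optimised it on its own) on channel 2, 65.9 kcal/mol, is higher than that on channel 1, 58.3 kcal/mol. On the size of the gap, the blind forecast of 8.0 kcal/mol for the gap by which channel 2 would lie below the other, both barriers taken in electronic energy at B3LYP-D3/TZVP in the gas phase (above the reactant as the data set optimised it on its own), came out 15.6 kcal/mol too large.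

B: Now the saddle points. What does channel 1 show around C5?

A: Around that carbon the calculation has lengths of 2.06 Å for C5-C8 and 1.69 Å for C5-O4 at the transition state of channel 1.

B: How far has each bond changed between the reactant and the product?

A: The bond orders are of Wiberg's kind, in the IAO basis, at B3LYP-D3(BJ)/def2-SVP on the data set's geometries. Bond by bond, C5-C8 has made 41% of its change in bond order at the transition state of channel 1, and C5-O4 has made 46% of its change in bond order.

B: Channel 2 has three bonds to look at. What are their distances?

A: The optimised saddle point has lengths of 1.79 Å for C3-O9 and 1.87 Å for C3-O4 and 1.53 Å for C5-O9 at the transition state of channel 2.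

B: And their shares of the change?

A: Taking each of them, C3-O9 has made 44% of its change in bond order, C3-O4 has made 55% of its change in bond order, and C5-O9 has made 36% of its change in bond order.

B: What can be said of the outcome from these two barriers?

A: Set side by side, the barrier in electronic energy at B3LYP-D3/TZVP in the gas phase (above the reactant as the data set optimised it on its own) of channel 2 lies 7.6 kcal/mol above that of channel 1. No winner is named among these channels: the data set holds further channels from this reactant that are not told here.

B: Where does each saddle point sit between its reactant and its product?

A: The transition state is central in both channels.

B: How do the three distances of channel 2 compare with one another?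

A: C3-O4 at the transition state of channel 2, 1.87 Å, is longer than C3-O9, 1.79 Å, and C5-O9 at the transition state of channel 2, 1.53 Å, is shorter than C3-O4, 1.87 Å.

B: And the two product sides?

A: The reaction energy in electronic energy at B3LYP-D3/TZVP in the gas phase (between the molecules of the two sides, each as the data set optimised it on its own) on channel 2, -5.2 kcal/mol, is higher than that on channel 1, -7.3 kcal/mol.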